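Which bonds change in `[CH:5]#[N+:9][O-:2].FC(F)(F)[CH:8]=[O:6]>>FC(F)(F)[C@@H:8]1[O:2][N:9]=[CH:5][O:6]1`, and how high is the barrier of this step?

In `[CH:5]#[N+:9][O-:2]`, a hydrogen sits on C5, at one end of the chain C5, N9, O2. The middle atom N9 carries a formal positive charge, and the terminal atom O2 carries a formal negative charge. In `FC(F)(F)[CH:8]=[O:6]`, C8 bears a hydrogen and a trifluoromethyl group, with the three fluorines on the carbon next to C8. O6 is the carbonyl oxygen, doubly bonded to C8 and bearing nothing else.

The step drawn here, read from left to right, is a 1,3-dipolar cycloaddition of a nitrile oxide to a carbonyl group.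

The two ends of the chain, C5 and O2, meet the two atoms of the carbonyl group, C8 and O6. Two bonds form, C5-O6 and O2-C8, so the carbon end of the nitrile oxide joins the carbonyl oxygen and its oxygen end joins the carbonyl carbon. O6-C8 drops to a single bond. C5-N9 is drawn triple on the left and double on the right. The formal charges on N9 and O2 are absent from the drawn product. At the saddle point the reacting atoms form a ring of five atoms. The product `FC(F)(F)[C@H:8]1[O:6][CH:5]=[N:9][O:2]1` holds a new five-membered ring of C8, O2, N9, C5 and O6. In it C8 now bears four different groups: hydrogen, trifluoromethyl, O2 and O6. C5 bears its hydrogen, O6 and a double bond to N9.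

Barriers from the separated molecules, in electronic energy, in the gas phase, on geometries optimised at B3LYP-D3(BJ)/def2-SVP. The barrier of this step: 8.6 kcal/mol at B3LYP-D3(BJ)/def2-SVP; 10.9 kcal/mol at B3LYP-D3(BJ)/def2-TZVP; the move, +2.3 kcal/mol. The 47 steps of its class computed alike show +2.7 kcal/mol in the median for that change, eight of ten between +1.5 kcal/mol and +3.6 kcal/mol: this step lies inside that span. The barrier at B3LYP-D3(BJ)/def2-SVP with the class's median added came within 1.2 kcal/mol of the barrier at B3LYP-D3(BJ)/def2-TZVP in eight of ten or more of these steps: allow for as much on a next step of the class. This step's own sum, 11.3 kcal/mol, misses its barrier at B3LYP-D3(BJ)/def2-TZVP by 0.4 kcal/mol: within the allowance; taken as it is, the barrier at B3LYP-D3(BJ)/def2-SVP misses that at B3LYP-D3(BJ)/def2-TZVP by 2.3 kcal/mol; this step is one of the 47 steps counted.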